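Start with what sits on the reacting atoms in `N#Cc1cccc([N:5]=[N+:6]=[N-:3])c1.N#C/[CH:4]=[CH:2]\C#N>>N#Cc1cccc([N:5]2[N:6]=[N:3][C@@H:2](C#N)[C@H:4]2C#N)c1`. N5 carries the aryl ring, and that ring bears a cyano group at the meta position. N3 is the terminal nitrogen of the chain and carries no substituent. On the other partner, C2 and C4 share a double bond, and each of them bears one hydrogen and one cyano group, the two cyano groups drawn cis. Which bonds must change? N5-C4 forms and N3-C2 forms. C4-C2 drops to a single bond, and N5-N6 drops to a single bond as well. The product on the right carries a five-membered ring.

The step drawn here, read from left to right, is a 1,3-dipolar cycloaddition of an azide to an alkene.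

What would a forecaster make of these structures? The forecaster reasoned that the two cyano groups should make the alkene strongly electron poor and lower its empty pi orbital. It reasoned that the meta cyano group should weaken the interaction at N5 somewhat, but that the alkene's empty orbital should keep it favourable. The forecaster judged that twisting of the substituents should cost some energy. It thought azides would be sluggish dipoles, and it expected a real climb on those grounds. For the overall change, the forecaster reasoned that turning two pi bonds into two sigma bonds should release energy. It expected the lost conjugation of the azide and of the alkene to temper that release, and it expected the weak nitrogen-nitrogen bonding in the ring to do the same.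

How high is the climb, then? Unless something else is named, an energy here is an electronic energy at ωB97M-V/def2-TZVP on geometries from B3LYP-D3(BJ)/def2-SVP in the gas phase and a barrier is counted from the separated molecules. The calculation gives a 19.6 kcal/mol barrier at ωB97M-V/def2-TZVP//B3LYP-D3(BJ)/def2-SVP in the gas phase, in electronic energy, above the separated molecules. The blind forecast of 18.0 kcal/mol for the barrier in electronic energy above the separated molecules at ωB97M-V/def2-TZVP//B3LYP-D3(BJ)/def2-SVP in the gas phase lies 1.6 kcal/mol under the calculated value and counts as a hit.

Now keep the geometries and change only the level. On the geometries optimised at B3LYP-D3(BJ)/def2-SVP, the saddle point's and those of the minima on both sides, the barrier in electronic energy above the separated molecules in the gas phase comes to 14.9 kcal/mol at B3LYP-D3(BJ)/def2-SVP, 21.5 kcal/mol at B3LYP/6-31G(d), 18.8 kcal/mol at M06-2X/6-311+G(d,p), 22.3 kcal/mol at M06-2X/def2-TZVP and 19.6 kcal/mol at ωB97M-V/def2-TZVP. What does each change do, set against the level of the geometries? To begin, going from B3LYP-D3(BJ)/def2-SVP to M06-2X/6-311+G(d,p)//B3LYP-D3(BJ)/def2-SVP, in electronic energy in the gas phase, raises the barrier, counted from the separated molecules, by 3.9 kcal/mol. Next, going from B3LYP-D3(BJ)/def2-SVP to B3LYP/6-31G(d)//B3LYP-D3(BJ)/def2-SVP, in electronic energy in the gas phase, raises the barrier, counted from the separated molecules, by 6.6 kcal/mol. Then, going from B3LYP-D3(BJ)/def2-SVP to M06-2X/def2-TZVP//B3LYP-D3(BJ)/def2-SVP, in electronic energy in the gas phase, raises the barrier, counted from the separated molecules, by 7.4 kcal/mol.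

What happens once a continuum surrounds the molecules? Here, the barrier, counted from the separated molecules, moves by 0.3 kcal/mol on the way from the gas phase into a conductor-like polarizable continuum model of acetonitrile, at B3LYP-D3(BJ)/def2-SVP, in electronic energy: the two values count as about the same. With the other model of that medium, the barrier, counted from the separated molecules, falls by 1.2 kcal/mol on the way from the gas phase into the SMD (solvation model based on density) continuum model of acetonitrile, at B3LYP-D3(BJ)/def2-SVP, in electronic energy. Now the other medium: the barrier, counted from the separated molecules, moves by 0.1 kcal/mol on the way from the gas phase into a conductor-like polarizable continuum model of toluene, at B3LYP-D3(BJ)/def2-SVP, in electronic energy: the two values count as about the same. Its second model completes the set: the barrier, counted from the separated molecules, moves by 0.3 kcal/mol on the way from the gas phase into the SMD (solvation model based on density) continuum model of toluene, at B3LYP-D3(BJ)/def2-SVP, in electronic energy: the two values count as about the same.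

Where does the step lead? The path shows a -14.7 kcal/mol reaction energy at ωB97M-V/def2-TZVP//B3LYP-D3(BJ)/def2-SVP in the gas phase, in electronic energy, between the minima at the two ends of the path. The geometry's own level gives a -7.7 kcal/mol reaction energy at B3LYP-D3(BJ)/def2-SVP in the gas phase, in electronic energy, between the minima at the two ends of the path. The step also has a -19.4 kcal/mol reaction energy at ωB97M-V/def2-TZVP//B3LYP-D3(BJ)/def2-SVP in the gas phase, in electronic energy, between the separate, relaxed molecules of the two sides. The blind forecast of -21.0 kcal/mol for the reaction energy in electronic energy between the separate, relaxed molecules of the two sides at ωB97M-V/def2-TZVP//B3LYP-D3(BJ)/def2-SVP in the gas phase lies 1.6 kcal/mol under the calculated value and counts as a hit.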